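What can be read off before anything is computed? In the azide `O=[N+]([O-])c1ccc([N:2]=[N+:6]=[N-:7])cc1`, N2 carries a benzene ring with a nitro group para to it, N6 stands in the middle of the chain, and N7 is its bare end. In the alkyne `C[C:4]#[C:3]c1ccoc1`, C3 carries a furan ring and C4 carries a methyl group. Two bonds must form, and the drawings leave open which atoms pair up. Path 2 joins N2 to C3 and N7 to C4: `O=[N+]([O-])c1ccc([N:2]=[N+:6]=[N-:7])cc1.C[C:4]#[C:3]c1ccoc1>>C[c:4]1[n:7][n:6][n:2](-c2ccc([N+](=O)[O-])cc2)[c:3]1-c1ccoc1`. Path 1 joins N2 to C4 and N7 to C3: `O=[N+]([O-])c1ccc([N:2]=[N+:6]=[N-:7])cc1.C[C:4]#[C:3]c1ccoc1>>C[c:4]1[n:2](-c2ccc([N+](=O)[O-])cc2)[n:6][n:7][c:3]1-c1ccoc1`. In the triazole of path 2 the furan ring on C3 stands beside the aryl-bearing N2, and the methyl group on C4 stands beside N7. In the triazole of path 1 the methyl group on C4 stands beside N2, and the furan ring on C3 stands beside N7.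

Drawings hold no energies, and a sceptic wants to know what can be argued from them alone. A forecaster who saw no computed number argued from the groups. The forecaster reasoned that the nitro group would drain electron density from the azide and leave it the accepting partner, and that the furan ring would make the alkyne the donating partner. It reasoned that N7 would be the more electrophilic end of the azide, while it thought that conjugation with the nitroaryl group would hold N2 back. The forecaster expected that the furan ring on C3 would push donor density onto C4, and that C3 would best carry the electron deficiency from an attack on the other carbon. First contact should then come between N7 and C4, with N2 closing onto C3 subsequently, and that pairing would be path 2. Path 1 would reverse the pairing, and it would leave the furan ring able to do less for the developing charge. The forecaster reasoned that path 1 would draw some advantage from having the methyl group beside the nitroaryl nitrogen. The forecaster judged that the electronic preference would outweigh this advantage, and that path 2 would have the lower barrier.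

The level is ωB97M-V/def2-TZVP//B3LYP-D3(BJ)/def2-SVP in the gas phase, the energies are given in electronic energy and a barrier is counted from the separated molecules, unless something else is named. The blind forecast that path 2 would have the lower barrier holds: the barrier in electronic energy above the separated molecules at ωB97M-V/def2-TZVP//B3LYP-D3(BJ)/def2-SVP in the gas phase on path 2, 19.3 kcal/mol, is lower than that on path 1, 21.3 kcal/mol. The size of the gap: the blind forecast of 1.5 kcal/mol for the gap by which path 2 would lie below the other, both barriers taken in electronic energy above the separated molecules at ωB97M-V/def2-TZVP//B3LYP-D3(BJ)/def2-SVP in the gas phase, came out 0.5 kcal/mol too small, which counts as a hit.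

Which side of the fork does the calculation name? Path 2 is favoured over path 1, of the paths computed: the barrier in electronic energy above the separated molecules at ωB97M-V/def2-TZVP//B3LYP-D3(BJ)/def2-SVP in the gas phase of path 2 lies 2.0 kcal/mol below that of path 1. What of the two products? The reaction energy in electronic energy between the separate, relaxed molecules of the two sides at ωB97M-V/def2-TZVP//B3LYP-D3(BJ)/def2-SVP in the gas phase on path 1, -69.1 kcal/mol, and that on path 2, -69.2 kcal/mol, are about the same.

The transition states come next. Which distances stand at each saddle point? Take path 2: N2-C3 at the transition state of path 2, 2.35 Å, is longer than N7-C4, 2.06 Å. Path 1 pairs the atoms the other way: N7-C3 at the transition state of path 1, 2.10 Å, is shorter than N2-C4, 2.31 Å. Distances alone give no bond orders, and a measure is needed next: bond orders are Wiberg bond orders in the IAO basis, at B3LYP-D3(BJ)/def2-SVP. How far have the forming bonds come? The mean share of their change in bond order that the two forming bonds have made at the transition state of path 1, 22%, and that at the transition state of path 2, 22%, are about the same. Where do these saddle points lie along the path? The transition state is early in both paths. How evenly do the two new bonds form? The synchronicity at the transition state of path 1, 0.85, is larger than that at the transition state of path 2, 0.77. One check remains: how do the two barriers stand at the level used for the geometries? The barrier in electronic energy above the separated molecules at B3LYP-D3(BJ)/def2-SVP in the gas phase on path 1, 15.1 kcal/mol, is higher than that on path 2, 12.9 kcal/mol.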